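The question: which bonds does the step `C/[N+:1]([O-:8])=[CH:7]/c1ccc(Cl)cc1.FC(F)(F)[C:6]#[CH:9]>>C[N:1]1[O:8][CH:9]=[C:6](C(F)(F)F)[C@H:7]1c1ccc(Cl)cc1` make and break, and what stands at its reacting atoms?

The step drawn here, read from left to right, is a 1,3-dipolar cycloaddition of a nitrone to an alkyne.

C7-C6 and O8-C9 have to be made, and these two are the new bonds of the product. Gone from the left side are the C7-N1 double bond, which drops to a single bond, and the C6-C9 triple bond, which stands as a double bond on the right.

Two molecules stand on the left. The nitrone is neutral overall and carries formal charges: N1 has a positive one, O8 a negative one, and N1 also bears a methyl group. Its carbon C7 carries one hydrogen and a phenyl ring with a chlorine atom para to C7. The alkyne has three carbons: C9 at its end carries one hydrogen, and C6 carries a trifluoromethyl group.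

The new bonds join the two molecules in one particular way: C7, the carbon with the aryl ring, bonds to C6, the carbon with the trifluoromethyl group, and O8 bonds to C9, the carbon with the hydrogen.

One molecule stands on the right, built on a ring of five atoms that runs N1, O8, C9, C6, C7 and back to N1. Formal charges are absent from it. C7 is a stereocentre, bonded to N1, C6, a hydrogen and the aryl ring, and the product is drawn with one configuration at it.

The two levels differ in how the energy is computed, not in the structures: the geometries are those of B3LYP-D3(BJ)/def2-SVP; reaction energies are differences between the separate, relaxed molecules of the two sides; the comparison is of electronic energies in the gas phase. This step's reaction energy is -45.2 kcal/mol at B3LYP/def2-SVP and -52.7 kcal/mol at B3LYP-D3(BJ)/def2-SVP; that is a shift of -7.5 kcal/mol. Among the 416 steps counted for this class, the shift has a median of -6.9 kcal/mol, eight of ten from -8.7 kcal/mol to -5.4 kcal/mol; this step is among those counted and lies inside that span. As to a further step of the class, the class's rule gives that step's reaction energy at B3LYP-D3(BJ)/def2-SVP as the one at B3LYP/def2-SVP less 6.9 kcal/mol, allowing 1.8 kcal/mol (how far that span reaches from its median); it is the shift's spread that the margin measures: how near either level comes to the true value is another matter. For this step the rule yields -45.2 kcal/mol less 6.9 kcal/mol, that is -52.1 kcal/mol; the calculation at B3LYP-D3(BJ)/def2-SVP has -52.7 kcal/mol, a gap of 0.6 kcal/mol, inside the margin.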